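`CS[C@@H]1C[C@:8]2(C)[N:9]=[CH:5][C@H:1]1[N:4]=[N:7]2>>CS[C@@H]1C[C:8](C)=[N:9][CH:5]=[CH:1]1.[N:4]#[N:7]`

`C[C@:8]12C[C@H](C3CC3)[C@H:1]([CH:5]=[N:9]1)[N:4]=[N:7]2>>C[C:8]1=[N:9][CH:5]=[CH:1][C@@H](C2CC2)C1.[N:4]#[N:7]`

Read from left to right, both reactions drawn here are of one class: each is a retro-Diels-Alder loss of dinitrogen from the bridged adduct of an azine and an alkene or allene.

One swap separates the two: the methylthio member carries a methylthio group on a ring carbon, the cyclopropyl member carries a cyclopropyl group on that same carbon, and the rest of the skeleton is identical. Each reactant is a bicycle with three bridges of two atoms each. The bridgeheads are C1 and C8, and C8 also bears a methyl group. One bridge is N4 and N7, joined by a double bond. Another is C5 and N9, also joined by a double bond. The third is a methylene next to C8 and the substituted carbon next to C1. Reading left to right, in both members, C8-N7 breaks and N4-C1 breaks: two bonds break, none forms. N4 and N7 leave as dinitrogen, drawn with a triple bond. In the ring, C8-N9 rises to a double bond, C1-C5 rises to a double bond, and C5-N9 drops to a single bond. The changed group sits on the carbon bonded to C1: next to a reacting atom, on a carbon that keeps all its own bonds. The second product is a six-membered ring with one nitrogen atom, carrying the methylthio or cyclopropyl group.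

A gap is called only where it is larger than 1.0 kcal/mol; both members' barriers are counted from the reactant at its lowest located minimum; no structure is optimised anew for either level: the geometries are those of B3LYP-D3(BJ)/def2-SVP; electronic energy and the gas phase apply to every barrier here.

The barriers at B3LYP/def2-SVP are 6.6 kcal/mol for the methylthio member and 6.8 kcal/mol for the cyclopropyl member: 0.2 kcal/mol apart, and so too close to call.

At B3LYP-D3(BJ)/def2-SVP one finds a barrier of 6.0 kcal/mol for the methylthio member and of 7.3 kcal/mol for the cyclopropyl member: the two lie 1.3 kcal/mol apart, and the methylthio member has the lower barrier.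

From B3LYP/def2-SVP to B3LYP-D3(BJ)/def2-SVP the methylthio member's barrier moves by -0.6 kcal/mol and the cyclopropyl member's by +0.5 kcal/mol; the cyclopropyl member's barrier less the methylthio member's makes a gap of +0.2 kcal/mol before the change and of +1.3 kcal/mol after, a move of 1.1 kcal/mol.

Across 416 counted pairs of 385 reactions in this class, a gap moves by 0.1 kcal/mol in the median where a barrier moves by 0.3 kcal/mol (sizes alone), and by 0.3 kcal/mol or less in eight pairs of ten; 70 of the pairs have a gap that is called at B3LYP/def2-SVP: at B3LYP-D3(BJ)/def2-SVP the order is kept in 51 of these, turned round in none and too close to call in 19; this pair is one of those counted.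

If a further pair of this class is in question, take the gap at B3LYP/def2-SVP as the estimate of the gap at B3LYP-D3(BJ)/def2-SVP, usually to within 0.3 kcal/mol; a barrier by itself moves by 0.3 kcal/mol in the median, at least twice as far as a gap (0.1 kcal/mol); these numbers are on the change of level alone, not on how true either level is.

For this pair the gap's move is 1.1 kcal/mol: beyond the 0.3 kcal/mol that covers eight cases of ten; and an order that cannot be called at B3LYP/def2-SVP is called at B3LYP-D3(BJ)/def2-SVP: the lower barrier is the methylthio member's.

How often such an estimate holds was counted on some computed cases of the class; for further cases it may hold less often.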